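What could the forecaster see? The structures and the bonds that change. What could it not see? Any number of the calculation. I begin where it began, with the step as drawn: `c1c(nnn1-c1c2c(nc(c1)C)ccc(OC)c2)C[N:3](CC)CC.C[CH2:6][Br:5]>>c12c(nc(C)cc1-n1nnc(c1)C[N+:3](CC)(CC)[CH2:6]C)ccc(c2)OC.[Br-:5]`

What happens here is a displacement of halide from an alkyl halide by a tertiary amine.

I read the drawing first. N3 carries two ethyl groups and a methylene joined to the triazole ring. C6 is the carbon of the bromoethane that bears Br5. N3-C6 forms. C6-Br5 breaks. The product side has a cation with its positive charge on N3, and a bromide anion. I commit to that reading.

Now the forecaster's reasoning. The forecaster reasoned that a neutral pair would become separated charges, and that this should cost energy. The forecaster thought the groups on N3 and the methyl group beside C6 would push the barrier up. The forecaster expected the triazole to make N3 slightly less nucleophilic. The forecaster reasoned that the large ring system could stabilise the growing charge. The forecaster thought bromide would be a good leaving group. It judged that these effects would offset part of the penalty.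

Then the two lengths. The forecaster expected C6-Br5 to be stretched at the transition state. It reasoned that the ion pair would need a departing bromide to support the separated charges. The forecaster expected N3-C6 to stay noticeably longer than in the product. The forecaster thought the groups around N3 would keep that bond from closing too far.

Time for the calculation. Both energies and geometries stem from a neural network potential, OrbMol v2. For all that comes next, gas-phase electronic energy is meant, counted from the partners' complex, except where stated.

How high is the climb? The calculation yields a 27.9 kcal/mol barrier. The blind forecast of 22.0 kcal/mol for the barrier proved 5.9 kcal/mol too low. The path was traced from one initial conformer.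

I move to the geometry. GFN2-xTB yielded charges and Wiberg bond orders. At the saddle point I read N3-C6 with a bond order of 0.31 at the saddle point and C6-Br5 with a bond order of 0.56. The same structure has N3-C6-Br5 at 159° in the transition structure.

The bond that breaks comes next. In the reactant I find C6-Br5 measuring 1.96 Å at the path's reactant end. The computed saddle point has a C6-Br5 distance of 2.50 Å at the transition state. The guess of 2.50 Å for C6-Br5 was right to the printed digit.

I finish with the bond that forms. The product has N3-C6 measuring 1.52 Å at the path's end. The saddle point has N3-C6 of length 2.08 Å at the transition state. The guess of 2.10 Å for N3-C6 turned out 0.02 Å too long. The potential approximates ωB97M-V with def2-TZVPD.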